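`CCS[C@H]1C[C@@H:6]2[CH:2]=[CH:3][C@H:9]1[N:4]=[N:8]2>>CCS[C@H]1C[CH:6]=[CH:2][CH:3]=[CH:9]1.[N:8]#[N:4]`

`C1CC1[C@@H]1C[C@H:6]2[CH:2]=[CH:3][C@@H:9]1[N:4]=[N:8]2>>C1CC1[C@@H]1C[CH:6]=[CH:2][CH:3]=[CH:9]1.[N:8]#[N:4]`

The two reactions shown share their class: either one, taken from left to right as drawn, is a retro-Diels-Alder loss of dinitrogen from the bridged adduct of an azine and an alkene or allene.

The single change between the two structures is the group on one ring carbon: the ethylthio member carries an ethylthio group there, attached through sulfur, and the cyclopropyl member carries a cyclopropyl group. On the left-hand side of each reaction stands one bicyclic molecule, a six-membered carbon ring in which C2 and C3 share a double bond and in which C6 and C9 are bridged by the two nitrogen atoms N8 and N4, themselves doubly bonded. On the right-hand side stand two molecules: a six-membered carbon ring with two double bonds, and dinitrogen. In both reactions C6-N8 and N4-C9 break, and the bridge is gone. C6-C2 rises to a double bond, as does C9-C3. C3-C2 drops to a single bond, and N8-N4 rises to a triple bond. The changed group stands on none of the atoms whose bonds change. Its ring carbon is bonded directly to C9 on both sides, which places the group next to C9, and a methylene carbon lies between that ring carbon and C6. On the right-hand side the same ring carbon stands next to the double bond C9-C3.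

Structures are not part of the comparison: reactants and products are the gas-phase ones in both media; both reaction energies are defined alike: the difference between the separate, relaxed molecules of the two sides, with the left-hand side subtracted; two reaction energies within 1.0 kcal/mol of each other are too close to call; otherwise the more negative one is named as the lower; neither the kind of energy nor the level changes: each number is an electronic reaction energy at B3LYP-D3(BJ)/def2-SVP.

In the gas phase, -37.8 kcal/mol is computed as the reaction energy of the ethylthio member, -34.4 kcal/mol as that of the cyclopropyl member: a difference of 3.4 kcal/mol, and the ethylthio member lies lower.

In a conductor-like polarizable continuum model of toluene the reaction energy of the ethylthio member is -36.2 kcal/mol and that of the cyclopropyl member -32.7 kcal/mol: a difference of 3.5 kcal/mol, and the ethylthio member lies lower.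

The cyclopropyl member's reaction energy less the ethylthio member's equals the energy of an exchange on paper, in which the cyclopropyl member's reaction runs forwards and the ethylthio member's backwards.

Putting the conductor-like model of toluene in place of the gas phase shifts the ethylthio member's reaction energy by +1.6 kcal/mol and the cyclopropyl member's by +1.7 kcal/mol; with its sign, the difference is +3.4 kcal/mol before and +3.5 kcal/mol after the change, 0.1 kcal/mol apart.

For 416 counted pairs from 385 reactions of the class, by size, reaction energies shift by 1.3 kcal/mol in the median and differences change by 0.2 kcal/mol; eight in ten differences change by no more than 0.4 kcal/mol; ranking is possible in the gas phase for 191 pairs: in the conductor-like model of toluene the ranking comes out the same in 179, opposite in none, too close to call in 12; the pairs counted for the class include this pair.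

Looking ahead to the next pair of this class, take the difference in the conductor-like model of toluene to be its value in the gas phase: within 0.4 kcal/mol of that value eight times out of ten; the lower member stays the lower in 179 of 191 pairs that can be ranked; for a single reaction energy the median shift is 1.3 kcal/mol: at least twice a difference's 0.2 kcal/mol; the counts compare one setting with the other and give no verdict on the continuum model.

In this pair the difference changes by 0.1 kcal/mol, within the rule's 0.4 kcal/mol; the ethylthio member stays the lower member, in the gas phase and in the conductor-like model of toluene.

How often such an estimate holds was counted on some computed cases of the class; for further cases it may hold less often.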